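`CCOC(=O)[C:8]1=[CH:5][C:6](=O)[C:7](=[O:2])[O:9]1`

A: Start with the ring, which has five atoms. C7 carries the carbonyl oxygen O2 and is bonded to the ring oxygen O9 on one side and to the ketone carbon C6 on the other. C8 bears the ethyl ester group, is bonded to O9, and has a double bond to C5.

B: And what is drawn as happening to that ring?

A: The step as drawn is `CCOC(=O)[C:8]1=[CH:5][C:6](=O)[C:7](=[O:2])[O:9]1>>CCOC(=O)[C:8]([CH:5]=[C:6]=O)=[O:9].[C-:7]#[O+:2]`.

The step drawn here, read from left to right, is a loss of carbon monoxide from a furan-2,3-dione to an alpha-oxoketene.

B: Which bonds change?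

A: Two bonds break, O9-C7 and C7-C6, and C7 leaves with O2 as carbon monoxide. In the open chain, O9-C8 rises to a double bond, C5-C8 drops to a single bond and C6-C5 rises to a double bond; in the carbon monoxide, C7-O2 rises to a triple bond. The chain `CCOC(=O)[C:8](=[O:9])[CH:5]=[C:6]=O` keeps the ester group on C8, and C6 now stands at its end as a ketene carbon.

B: Does O9-C7 go ahead of C7-C6, or the reverse? How high is the saddle point, and how far does that number differ from level to level?

A: Take the height. The saddle point and the minima on both sides were optimised at B3LYP-D3(BJ)/def2-SVP, and every other level is a single point on those geometries. Barriers are counted from the reactant at its lowest located minimum; unless something else is named they are given in electronic energy, in the gas phase, at B3LYP-D3(BJ)/def2-SVP. With the saddle point and the minima on both sides kept as optimised at B3LYP-D3(BJ)/def2-SVP, the barrier in electronic energy above the reactant at its lowest located minimum in the gas phase comes to 25.0 kcal/mol at B3LYP-D3(BJ)/def2-SVP, 24.0 kcal/mol at B3LYP/6-31G(d), 26.2 kcal/mol at M06-2X/def2-TZVP, 31.0 kcal/mol at PBE0-D3(BJ)/def2-SVP, 30.2 kcal/mol at ωB97X-D/def2-SVP and 27.1 kcal/mol at ωB97X-D/def2-TZVP.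

B: Leave the saddle point aside for a moment. What separates the ring from the two products?

A: The calculation arrives at a reaction energy of 15.4 kcal/mol in electronic energy between the separate, relaxed molecules of the two sides at B3LYP-D3(BJ)/def2-SVP in the gas phase. Next comes a reaction energy of 12.8 kcal/mol in electronic energy between the separate, relaxed molecules of the two sides at B3LYP/6-31G(d)//B3LYP-D3(BJ)/def2-SVP in the gas phase. Then there is a reaction energy of 9.0 kcal/mol in electronic energy between the separate, relaxed molecules of the two sides at M06-2X/def2-TZVP//B3LYP-D3(BJ)/def2-SVP in the gas phase. The list goes on with a reaction energy of 23.3 kcal/mol in electronic energy between the separate, relaxed molecules of the two sides at PBE0-D3(BJ)/def2-SVP//B3LYP-D3(BJ)/def2-SVP in the gas phase. It continues with a reaction energy of 17.2 kcal/mol in electronic energy between the separate, relaxed molecules of the two sides at ωB97X-D/def2-SVP//B3LYP-D3(BJ)/def2-SVP in the gas phase. It closes with a reaction energy of 10.9 kcal/mol in electronic energy between the separate, relaxed molecules of the two sides at ωB97X-D/def2-TZVP//B3LYP-D3(BJ)/def2-SVP in the gas phase.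

B: Back to the barrier. How large is the gap between each level and the level of the geometries?

A: Going from B3LYP-D3(BJ)/def2-SVP to B3LYP/6-31G(d)//B3LYP-D3(BJ)/def2-SVP, in electronic energy in the gas phase, lowers the barrier, counted from the reactant at its lowest located minimum, by 1.1 kcal/mol. Next, going from B3LYP-D3(BJ)/def2-SVP to M06-2X/def2-TZVP//B3LYP-D3(BJ)/def2-SVP, in electronic energy in the gas phase, raises the barrier, counted from the reactant at its lowest located minimum, by 1.2 kcal/mol.

B: And the remaining three?

A: Going from B3LYP-D3(BJ)/def2-SVP to PBE0-D3(BJ)/def2-SVP//B3LYP-D3(BJ)/def2-SVP, in electronic energy in the gas phase, raises the barrier, counted from the reactant at its lowest located minimum, by 5.9 kcal/mol. In turn, going from B3LYP-D3(BJ)/def2-SVP to ωB97X-D/def2-SVP//B3LYP-D3(BJ)/def2-SVP, in electronic energy in the gas phase, raises the barrier, counted from the reactant at its lowest located minimum, by 5.2 kcal/mol. Finally, going from B3LYP-D3(BJ)/def2-SVP to ωB97X-D/def2-TZVP//B3LYP-D3(BJ)/def2-SVP, in electronic energy in the gas phase, raises the barrier, counted from the reactant at its lowest located minimum, by 2.1 kcal/mol.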